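`c1cc([C@H:9]2[CH:2]=[CH:11][CH2:7][CH:1]=[CH:5]2)co1`

A furan ring and a hydrogen, H9, sit on C9 in the reaction as drawn, `c1cc([C@H:9]2[CH:2]=[CH:11][CH2:7][CH:1]=[CH:5]2)co1>>c1cc(-[c:9]2[cH:2][cH:11][cH:7][cH:1][cH:5]2)co1.[H][H]`.

The step drawn here, read from left to right, is a loss of dihydrogen from a cyclohexa-1,4-diene to an arene.

What is the reactant? The diene `C1=CC(c2ccoc2)C=CC1` is a six-membered carbon ring joined by a single bond to a furan ring. The furan carbon at that bond has one carbon between it and the oxygen.

Where in the six-membered ring do the saturated carbons lie? C9 and C7 stand opposite each other. One path from C9 runs through C2 and C11 to C7, the other through C5 and C1 to C7. C9 bears the furan ring and H9. C7 bears H7 and a second hydrogen that has no label. C2, C11, C1 and C5 each bear one hydrogen and no other group, and C2-C11 and C1-C5 are the two double bonds.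

Which bonds to hydrogen change? Two bonds break, H9-C9 and C7-H7. One bond forms, H9-H7, and that pair of atoms is the molecule `[H][H]`.

What happens in the ring? C9-C2, C9-C5, C11-C7 and C7-C1 are single bonds on the left, and each gains double-bond character. C2-C11 and C1-C5 are double bonds on the left and arene ring bonds on the right. The furan ring has no bond that changes.

What is new on the right? The product `[cH:7]1[cH:11][cH:2][c:9](-c2ccoc2)[cH:5][cH:1]1` has a benzene ring in place of the diene ring, with the furan ring as its one substituent, at C9. C9 now bears no hydrogen, and C7 keeps one hydrogen, the unlabelled one.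

On geometries from B3LYP-D3(BJ)/def2-SVP throughout: electronic energies in the gas phase, with barriers from the reactant at its lowest located minimum.

Between M06-2X/def2-TZVP and ωB97M-V/def2-TZVP this step's barrier moves by -0.2 kcal/mol: from 48.4 kcal/mol to 48.2 kcal/mol.

The class's own record, 73 steps computed alike: a median move of -0.7 kcal/mol, eight of ten from -0.9 kcal/mol to -0.4 kcal/mol: this step lies over the upper end of that span.

A next step of this class computed alike: its barrier at M06-2X/def2-TZVP plus the class's median, give or take 0.3 kcal/mol, is what to expect at ωB97M-V/def2-TZVP: it held in eight of ten or more of these steps.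

For this step the sum is 47.7 kcal/mol and the barrier at ωB97M-V/def2-TZVP 48.2 kcal/mol: 0.5 kcal/mol apart, outside the allowance; with nothing added the two barriers lie 0.2 kcal/mol apart; this step is itself among the 73 steps counted.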